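We put the step on the board, `CC(C)(C)[C:2]1=[C:8](C(F)F)[C:5](=[O:4])[C:9](=[O:7])[O:6]1>>CC(C)(C)[C:2]([C:8](C(F)F)=[C:5]=[O:4])=[O:6].[C-:9]#[O+:7]`, and start with the bonds to be made and broken. Two bonds break, O6-C9 and C9-C5, and no bond forms between atoms that stood apart. C9 leaves with O7, and C9-O7 rises to a triple bond. O6-C2 rises to a double bond, C5-C8 rises to a double bond, and C8-C2 drops to a single bond. C5-O4 is drawn as a double bond on both sides. The ring as drawn has five atoms, C2, C8, C5, C9 and O6, with the tert-butyl group on C2 and the difluoromethyl group on C8. It opens, and C5 ends bonded to C8 and O4 alone.

As drawn, from left to right, this step is a loss of carbon monoxide from a furan-2,3-dione to an alpha-oxoketene.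

How high is the saddle point on this road? What is the reaction energy between the two sides? And how far does each number differ from one level to the next?

We fix our terms before any energy goes up. The level is B3LYP-D3(BJ)/def2-SVP in the gas phase and the energies are given in electronic energy, unless something else is named; a barrier is counted from the reactant at its lowest located minimum. The saddle point and the minima on both sides are optimised at B3LYP-D3(BJ)/def2-SVP, and every other level we take up is a single point on those structures.

The calculation finds a barrier in electronic energy above the reactant at its lowest located minimum at B3LYP-D3(BJ)/def2-SVP in the gas phase that comes to 34.4 kcal/mol. Between the two sides lies a reaction energy in electronic energy between the separate, relaxed molecules of the two sides at B3LYP-D3(BJ)/def2-SVP in the gas phase that comes to 22.1 kcal/mol.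

We now take the names in order, one basis set after another within a functional, then the next functional. The second basis set for this functional brings a barrier in electronic energy above the reactant at its lowest located minimum at B3LYP-D3(BJ)/def2-TZVP//B3LYP-D3(BJ)/def2-SVP in the gas phase that comes to 31.1 kcal/mol. Beside it we write a reaction energy in electronic energy between the separate, relaxed molecules of the two sides at B3LYP-D3(BJ)/def2-TZVP//B3LYP-D3(BJ)/def2-SVP in the gas phase that comes to 14.0 kcal/mol. Set against B3LYP-D3(BJ)/def2-SVP, B3LYP-D3(BJ)/def2-TZVP//B3LYP-D3(BJ)/def2-SVP lowers the barrier, counted from the reactant at its lowest located minimum, by 3.3 kcal/mol, both in electronic energy in the gas phase.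

We turn to a second functional, on the basis set of the optimisation, and have a barrier in electronic energy above the reactant at its lowest located minimum at PBE0-D3(BJ)/def2-SVP//B3LYP-D3(BJ)/def2-SVP in the gas phase that comes to 41.7 kcal/mol. The two sides here stand apart by a reaction energy in electronic energy between the separate, relaxed molecules of the two sides at PBE0-D3(BJ)/def2-SVP//B3LYP-D3(BJ)/def2-SVP in the gas phase that comes to 30.0 kcal/mol. Set against B3LYP-D3(BJ)/def2-SVP, PBE0-D3(BJ)/def2-SVP//B3LYP-D3(BJ)/def2-SVP raises the barrier, counted from the reactant at its lowest located minimum, by 7.3 kcal/mol, both in electronic energy in the gas phase.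

A third functional, again on that basis set, yields a barrier in electronic energy above the reactant at its lowest located minimum at ωB97X-D/def2-SVP//B3LYP-D3(BJ)/def2-SVP in the gas phase that comes to 39.4 kcal/mol. Its entry for the two sides is a reaction energy in electronic energy between the separate, relaxed molecules of the two sides at ωB97X-D/def2-SVP//B3LYP-D3(BJ)/def2-SVP in the gas phase that comes to 23.7 kcal/mol. Set against B3LYP-D3(BJ)/def2-SVP, ωB97X-D/def2-SVP//B3LYP-D3(BJ)/def2-SVP raises the barrier, counted from the reactant at its lowest located minimum, by 5.0 kcal/mol, both in electronic energy in the gas phase.

That third functional also comes with a further basis set, and there we note a barrier in electronic energy above the reactant at its lowest located minimum at ωB97X-D/6-311+G(d,p)//B3LYP-D3(BJ)/def2-SVP in the gas phase that comes to 35.3 kcal/mol. Next to it goes a reaction energy in electronic energy between the separate, relaxed molecules of the two sides at ωB97X-D/6-311+G(d,p)//B3LYP-D3(BJ)/def2-SVP in the gas phase that comes to 16.1 kcal/mol. Set against B3LYP-D3(BJ)/def2-SVP, ωB97X-D/6-311+G(d,p)//B3LYP-D3(BJ)/def2-SVP moves the barrier, counted from the reactant at its lowest located minimum, by 0.9 kcal/mol, which counts as about the same, both in electronic energy in the gas phase.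

One name remains on the board, and it carries a barrier in electronic energy above the reactant at its lowest located minimum at M06-2X/6-31G(d)//B3LYP-D3(BJ)/def2-SVP in the gas phase that comes to 34.9 kcal/mol. For the two sides we write a reaction energy in electronic energy between the separate, relaxed molecules of the two sides at M06-2X/6-31G(d)//B3LYP-D3(BJ)/def2-SVP in the gas phase that comes to 20.1 kcal/mol. Set against B3LYP-D3(BJ)/def2-SVP, M06-2X/6-31G(d)//B3LYP-D3(BJ)/def2-SVP moves the barrier, counted from the reactant at its lowest located minimum, by 0.5 kcal/mol, which counts as about the same, both in electronic energy in the gas phase.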